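Student: When somebody quotes the barrier of this cycloaddition, which number do they mean?

Let us begin with the drawn structures. The diene `Cl[C:8]1=[CH:5]C[CH:4]=[CH:2]1` is a five-membered ring that carries chlorine on C8, next to the terminus C5. The other terminus is C4, joined to C2. The alkene `[CH2:1]=[C:3](Br)C=O` has a plain methylene end, C1, while C3 bears both bromine and the aldehyde group. C5-C1 forms and C4-C3 forms, and the product is `O=C[C@]1(Br)C[C@H]2C[C@@H]1C=C2Cl`. At the transition state the reacting atoms form a ring of six atoms, endo.

The forecaster reasoned that a diene locked in its ring should react readily. It thought that the aldehyde group and the bromine should make the alkene a good acceptor. The forecaster expected the bromine-bearing carbon to add something to the climb. For the reaction energy, the forecaster reasoned that trading two pi bonds for two sigma bonds should release a good deal of energy, and it thought the halogens would change this hardly at all.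

Now a convention is needed: energies are given in electronic energy at ωB97M-V/def2-TZVP//B3LYP-D3(BJ)/def2-SVP in the gas phase, unless something else is named, and a barrier is counted from the separated molecules. With that settled, the calculation finds a 10.6 kcal/mol barrier in electronic energy above the separated molecules at ωB97M-V/def2-TZVP//B3LYP-D3(BJ)/def2-SVP in the gas phase. On the height of the climb, the blind forecast of 15.0 kcal/mol for the barrier in electronic energy above the separated molecules at ωB97M-V/def2-TZVP//B3LYP-D3(BJ)/def2-SVP in the gas phase came out 4.4 kcal/mol too high. The product side is given by a reaction energy of -32.3 kcal/mol in electronic energy between the separate, relaxed molecules of the two sides at ωB97M-V/def2-TZVP//B3LYP-D3(BJ)/def2-SVP in the gas phase. The blind forecast of -27.0 kcal/mol for the reaction energy in electronic energy between the separate, relaxed molecules of the two sides at ωB97M-V/def2-TZVP//B3LYP-D3(BJ)/def2-SVP in the gas phase came out 5.3 kcal/mol too high.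

Next, change the kind of energy, step by step. With vibrations at their ground level, going from electronic energy to electronic energy with zero-point energy at B3LYP-D3(BJ)/def2-SVP in the gas phase raises the barrier, counted from the separated molecules, by 1.8 kcal/mol. For the thermal step, going from electronic energy to enthalpy at B3LYP-D3(BJ)/def2-SVP in the gas phase raises the barrier, counted from the separated molecules, by 1.3 kcal/mol. The free energy of activation is the difference in free energy between the saddle point and the chosen starting point, and it is the quantity that enters a rate. Here the same saddle point stands as a 25.7 kcal/mol barrier in free energy (harmonic, 1 atm) above the separated molecules at ωB97M-V/def2-TZVP//B3LYP-D3(BJ)/def2-SVP in the gas phase. Treating the softest vibrations differently leaves a 26.2 kcal/mol barrier in free energy (low modes after Grimme, 1 atm) above the separated molecules at ωB97M-V/def2-TZVP//B3LYP-D3(BJ)/def2-SVP in the gas phase. Changing the standard state as well yields a 24.3 kcal/mol barrier in free energy (low modes after Grimme, 1 M) above the separated molecules at ωB97M-V/def2-TZVP//B3LYP-D3(BJ)/def2-SVP in the gas phase.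

Finally, ask from where you count. The two partners can first form a complex, and from that zero the computed structures give a 15.4 kcal/mol barrier in electronic energy above the complex of the two partners at ωB97M-V/def2-TZVP//B3LYP-D3(BJ)/def2-SVP in the gas phase.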